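Question: how high is the barrier for the closure of `C[N:7]=[C:8]=O` and `[O:9]=[CH:3]O` to the four-membered ring `CN1C(=O)O[C@@H]1O`, and what does its transition state look like?

On seeing the structures, the forecaster thought of a ring closure in which two pi bonds would be used up while two new sigma bonds appear. The drawn structures show what must happen. N7-C3 forms and C8-O9 forms, and the four labelled atoms make up the ring. For the names used below, partner A is `[O:9]=[CH:3]O`, which bears C3 and O9, and partner B is `C[N:7]=[C:8]=O`, which bears N7 and C8.

The forecaster reasoned that C8 should be strongly electrophilic, since it was pictured as the middle carbon between a nitrogen and an oxygen. It reasoned that O9 should readily offer a lone pair to that carbon. The forecaster judged N7 to be a weak nucleophile, and it judged C3 to be a mediocre electrophile. From this the forecaster expected an uneven transition state, in which the contact of O9 with C8 would already be a partial bond while the contact of N7 with C3 would still be long. For the barrier, the forecaster argued that closing a four-membered ring should carry an intrinsic cost, that both pi systems would have to bend, and that the nitrogen would have to pyramidalize. With nothing at hand to help, the forecaster expected a high climb from the complex. On the position of the saddle point, the forecaster reasoned that one advanced bond and one lagging bond should average out, and it guessed a central transition state.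

Now the calculation. As to the course of the reaction, the path runs in one stage. The geometry of the saddle point comes next: the calculation gives lengths of 2.02 Å for N7-C3 and 1.77 Å for C8-O9 at the transition state. For reference, the finished ring has N7-C3 measuring 1.46 Å at the product end of the path and C8-O9 measuring 1.39 Å.

A word on terms: by bond order is meant the Wiberg bond order in the IAO basis, by charge the IAO charge, at B3LYP-D3(BJ)/def2-SVP. The calculation finds that N7-C3 has covered 34% of the way to its product bond order at the transition state, and that C8-O9 has covered 43% of the way to its product bond order. Averaged, the two forming bonds have made 38% of their change in bond order on average. The calculation also gives a synchronicity of 0.88 at the transition state. On the flow of charge between the two molecules, partner A has given up 0.08 e of charge at the transition state.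

The question of the height remains. On conventions, energies are given in electronic energy at ωB97M-V/def2-TZVP//B3LYP-D3(BJ)/def2-SVP in the gas phase, unless something else is named, and a barrier is counted from the complex of the two partners. The calculation gives a 33.7 kcal/mol barrier in electronic energy above the complex of the two partners at ωB97M-V/def2-TZVP//B3LYP-D3(BJ)/def2-SVP in the gas phase. Across the whole step it gives a reaction energy of 0.1 kcal/mol in electronic energy between the minima at the two ends of the path at ωB97M-V/def2-TZVP//B3LYP-D3(BJ)/def2-SVP in the gas phase.

The verdicts follow, guess by guess. On the bond from nitrogen to the acid carbon, the blind forecast of 2.20 Å for N7-C3 at the transition state came out 0.18 Å too long. On the bond from oxygen to the isocyanate carbon, the forecast of 1.70 Å for C8-O9 came out 0.07 Å too short, which counts as a hit. On the place of the saddle point along the path, the blind forecast that the transition state would be central does not hold: the saddle point is early. On the height of the climb, the blind forecast of 35.0 kcal/mol for the barrier in electronic energy above the complex of the two partners at ωB97M-V/def2-TZVP//B3LYP-D3(BJ)/def2-SVP in the gas phase came out 1.3 kcal/mol too high, which counts as a hit.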